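`C[C@:4]1(C(F)(F)F)[CH:6]=[CH:3][C:5]1=O`

Which of the bonds C5-C4, C5-C3, C6-C4 and C3-C6 have to be made or broken in `C[C@:4]1(C(F)(F)F)[CH:6]=[CH:3][C:5]1=O>>C/[C:4](C(F)(F)F)=[CH:6]\[CH:3]=[C:5]=O`?

As drawn, from left to right, this step is an electrocyclic ring opening of a cyclobutenone to a vinylketene.

C5-C4 breaks, and no pair of atoms gains a new bond. C5-C3 rises to a double bond, C6-C4 rises to a double bond, and C3-C6 drops to a single bond.

What is the molecule on the left? It is a four-membered ring of C4, C6, C3 and C5. C3 and C6 are joined by the ring's double bond and bear one hydrogen each, and C5 is a carbonyl carbon.

What is the molecule on the right? It is an open chain that runs C4, C6, C3, C5 and ends in oxygen. C5 carries two double bonds, one to C3 and one to that oxygen, and these make up the ketene end.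

What sits at the reacting atoms? C4 bears a methyl group and a trifluoromethyl group, and on the left it is a stereocentre as drawn. In the drawn product, the methyl group stands on the same side of C6-C4 as C3, and the trifluoromethyl group stands on the other side.

All energies are electronic energies in the gas phase; only the level of the energy changes: the geometries are those of B3LYP-D3(BJ)/def2-SVP; each reaction energy is taken between the reactant and the product, each at its lowest located minimum.

The reaction energy of this step is -7.9 kcal/mol at B3LYP-D3(BJ)/def2-SVP, -10.8 kcal/mol at B3LYP-D3(BJ)/def2-TZVP: a shift of -2.9 kcal/mol.

Within the class, over 919 counted steps, the shift has its median at -1.8 kcal/mol; -2.9 kcal/mol to -0.7 kcal/mol holds eight of ten; among those counted, this step lies at the lower end of that span.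

On a further step of the class, its reaction energy at B3LYP-D3(BJ)/def2-SVP less 1.8 kcal/mol stands for the one at B3LYP-D3(BJ)/def2-TZVP, usually to within 1.1 kcal/mol (how far the span above reaches from its median); what the margin covers is the shift's spread among the counted steps, not the error of either level.

Worked on this step, -7.9 kcal/mol less 1.8 kcal/mol makes -9.7 kcal/mol, against -10.8 kcal/mol at B3LYP-D3(BJ)/def2-TZVP, 1.1 kcal/mol away, inside the margin.

How often such an estimate holds was counted on some computed cases of the class; for further cases it may hold less often.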